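`c1cc([C:5]#[N+:7][S-:1])ccc1C1CC1.Br[C:8]#[CH:9]>>Br[c:8]1[c:5](-c2ccc(C3CC3)cc2)[n:7][s:1][cH:9]1`

`c1cc([C:5]#[N+:7][S-:1])ccc1C1CC1.Cl[C:8]#[CH:9]>>Cl[c:8]1[c:5](-c2ccc(C3CC3)cc2)[n:7][s:1][cH:9]1`

As drawn, from left to right, either reaction is a 1,3-dipolar cycloaddition of a nitrile sulfide to an alkyne.

Same in both: the nitrile sulfide. Its three-atom chain runs C5, N7, S1, with a formal positive charge on N7 and a formal negative charge on S1, and C5-N7 is drawn as a triple bond. C5 carries a benzene ring, and that ring has a cyclopropyl group para to C5. The other molecule in each case is a terminal haloalkyne: C8-C9 is a triple bond, and C9 carries a hydrogen.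

Two bonds form, in the bromo member and the chloro member alike: C5-C8 and S1-C9. No bond breaks as drawn. C5-N7 and C8-C9 both end up as bonds of the new ring.

The one thing changed is the halogen on C8: bromine in the bromo member, chlorine in the chloro member. C8 is itself a reacting atom, and it gains the new bond C5-C8, so the halogen sits directly on an atom that gains a bond.

The products are isothiazoles, five-membered rings of three carbons, one nitrogen and one sulfur. Going round the ring: S1, N7, C5, C8, C9, back to S1. The benzene ring stays on C5, the hydrogen on C9, and the halogen on C8, the ring carbon between C5 and C9.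

The barriers are told in electronic energy, in the gas phase; gaps of 1.0 kcal/mol or less are left uncalled; one set of geometries, from B3LYP-D3(BJ)/def2-SVP, serves both levels; for either member a barrier is the height above the separated molecules.

The barriers at B3LYP-D3(BJ)/def2-SVP are 7.7 kcal/mol for the bromo member and 8.6 kcal/mol for the chloro member; with 0.9 kcal/mol between the two, the barriers are too close to call.

At ωB97M-V/def2-TZVP the barrier is 11.2 kcal/mol for the bromo member and 12.5 kcal/mol for the chloro member: the two lie 1.3 kcal/mol apart, and the bromo member has the lower barrier.

The change from B3LYP-D3(BJ)/def2-SVP to ωB97M-V/def2-TZVP moves the bromo member's barrier by +3.5 kcal/mol and the chloro member's by +3.9 kcal/mol; the gap between the two, counted as the chloro member's barrier less the bromo member's, changes from +0.9 kcal/mol to +1.3 kcal/mol, by 0.4 kcal/mol.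

With 312 pairs of 247 reactions of this class counted, barriers move by 3.8 kcal/mol in the median, gaps by 0.3 kcal/mol, each taken without its sign; in eight of ten pairs the gap moves by 0.7 kcal/mol at most; where the gap is called at B3LYP-D3(BJ)/def2-SVP, in 99 pairs, the order holds at ωB97M-V/def2-TZVP in 84, turns in none and is too close to call in 15; this pair is one of those counted.

Turning to a further pair of the class, take the gap at B3LYP-D3(BJ)/def2-SVP as the estimate of the gap at ωB97M-V/def2-TZVP, usually to within 0.7 kcal/mol; a barrier by itself moves by 3.8 kcal/mol in the median, at least twice as far as a gap (0.3 kcal/mol); how true either level is lies outside these numbers.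

With 0.4 kcal/mol, the move of this pair's gap lies within the 0.7 kcal/mol that eight of ten keep; too close to call at B3LYP-D3(BJ)/def2-SVP, the pair's order is called at ωB97M-V/def2-TZVP: the bromo member has the lower barrier.

How often such an estimate holds was counted on some computed cases of the class; for further cases it may hold less often.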